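The bonds to be made and broken can be read from the atom labels in `C/[N:4]=[N+:3](\C)[N-:1]c1ccccc1F.Br[C:9]#[CH:8]>>C[N:4]1[N:3](C)[N:1](c2ccccc2F)[CH:8]=[C:9]1Br`. The step drawn here, read from left to right, is a 1,3-dipolar cycloaddition of an azimine to an alkyne.

Two bonds form, N4-C9 and N1-C8. Each joins a carbon of the alkyne to an end of the nitrogen chain. N4-N3 drops to a single bond: it is drawn double in the azimine and single in the product. C9-C8 drops from a triple bond to a double bond. N3-N1 is drawn as a single bond on both sides of the arrow. Of the bonds drawn in the two starting molecules, none breaks outright.

Now the molecules, group by group. The azimine `C/[N:4]=[N+:3](\C)[N-:1]c1ccccc1F` has a chain of three nitrogens, N4, N3 and N1. N3, the middle atom, carries the formal plus charge, and N1, at one end, carries the formal minus charge. N4 bears a methyl group and N3 bears a second methyl group. N1 bears a fluorophenyl ring, with the fluorine on the ring carbon next to the one bonded to N1.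

The alkyne `[CH:8]#[C:9]Br` is bromoethyne, two carbons joined by a triple bond. C9 bears the bromine and C8 bears a hydrogen. The pairing of the ends is fixed by the labels: C9, with its bromine, goes to N4, with its methyl group, and C8, with its hydrogen, goes to N1, with its fluorophenyl ring.

The product `C[N:4]1[C:9](Br)=[CH:8][N:1](c2ccccc2F)[N:3]1C` is a neutral ring running through N4, N3, N1, C8 and C9, and the formal charges of the azimine are gone from it. All three ring nitrogens keep their groups: methyl on N4, methyl on N3, fluorophenyl on N1. The bromine stays on C9, next to N4, and the hydrogen stays on C8, next to N1, with the double bond between those two carbons. At the saddle point the reacting atoms form a ring of five atoms.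

At B3LYP-D3(BJ)/def2-SVP in the gas phase: electronic energies, counted from the complex of the two partners; a bond's progress is the share made of its change in Wiberg bond order between the path's two ends. The step has a barrier of 17.1 kcal/mol and a reaction energy of -46.9 kcal/mol. The saddle point has N4-C9 at 2.13 Å (bond order 0.34) and N1-C8 at 2.22 Å (bond order 0.29). There the two forming bonds have come 30% of their way on the mean; in its class, 158 steps computed alike, the median is 30% and eight of ten lie between 28% and 32%: this step lies inside that span. Halved at the median of their reaction energies, -51.5 kcal/mol, these steps show a median of 29% at the saddle points of the more downhill half and of 30% in the other half: within a point of each other: in this class the two halves do not part; this step is of the less downhill half. Three classes computed alike, in the order of their median reaction energies, each with that median and with the median of how far the bonds have come at its saddle points: this step's own class, 158 steps: -51.5 kcal/mol, 30%; 45 steps of the kind a 1,3-dipolar cycloaddition of an azimine to an alkene: -26.9 kcal/mol, 39%; 67 steps of the kind a [1,7]-sigmatropic hydrogen shift: -3.7 kcal/mol, 49%. In this step's class the bonds have come within 2 points of the class's median in eight of ten or more of the steps: so much to allow for on a next step of the class.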